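Notes to self: read the groups off the drawing before anything else. The nitrone is `CC[N+:7](=[CH2:3])[O-:6]`. N7 carries an ethyl group and a formal positive charge, O6 carries a formal negative charge, and C3 is a bare methylene end with only hydrogens on it. The alkene is `C[C:1](C)=[CH2:5]`. C1 bears two methyl groups, C5 is a bare methylene end, and a double bond joins the two.

The nitrone has two ends, C3 and O6, and the alkene has two ends, C1 and C5, so there are two ways to pair them. On the substituted carbon at oxygen path, `CC[N+:7](=[CH2:3])[O-:6].C[C:1](C)=[CH2:5]>>CC[N:7]1[CH2:3][CH2:5][C:1](C)(C)[O:6]1`, C3-C5 and O6-C1 form. On the substituted carbon at carbon path, `CC[N+:7](=[CH2:3])[O-:6].C[C:1](C)=[CH2:5]>>CC[N:7]1[CH2:3][C:1](C)(C)[CH2:5][O:6]1`, C3-C1 and O6-C5 form. On both paths C3-N7 and C1-C5 drop to single bonds. Each drawn product is a ring of five atoms with N7 bonded to O6. In `CC[N:7]1[CH2:3][CH2:5][C:1](C)(C)[O:6]1`, C1 sits beside O6; in `CC[N:7]1[CH2:3][C:1](C)(C)[CH2:5][O:6]1`, C1 sits between C3 and C5.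

What should the structures alone suggest? The forecaster reasoned that the two methyl groups would make the alkene the electron-rich side of the pairing. The forecaster reasoned that they would push density toward C5 and give the filled alkene orbital its largest coefficient there. It expected the empty orbital of the nitrone to be largest on C3. The forecaster reasoned that matching these two lobes would bond C3 to C5 and place O6 on C1. It also reasoned that the ethyl group on N7 would get in the way of C1 arriving at C3, while the oxygen end would tolerate such a partner. The forecaster expected that the substituted carbon at oxygen path would have the lower barrier. The forecaster judged that the unsubstituted nitrone carbon would keep the size of that gap in check.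

Energies are given in electronic energy at ωB97M-V/def2-TZVP//B3LYP-D3(BJ)/def2-SVP in the gas phase, unless something else is named, and a barrier is counted from the separated molecules. The blind forecast that the substituted carbon at oxygen path would have the lower barrier holds: the barrier in electronic energy above the separated molecules at ωB97M-V/def2-TZVP//B3LYP-D3(BJ)/def2-SVP in the gas phase on the substituted carbon at oxygen path, 13.7 kcal/mol, is lower than that on the substituted carbon at carbon path, 17.2 kcal/mol. As for the size of the difference, the blind forecast of 2.5 kcal/mol for the gap by which the substituted carbon at oxygen path would lie below the other, both barriers taken in electronic energy above the separated molecules at ωB97M-V/def2-TZVP//B3LYP-D3(BJ)/def2-SVP in the gas phase, came out 1.0 kcal/mol too small, which counts as a hit.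

Now the two transition states. At each, the reacting atoms form a ring of five atoms. Bond orders are Wiberg bond orders in the IAO basis and charges are IAO charges, at B3LYP-D3(BJ)/def2-SVP. The transition state is early in both paths. For the pairing of C3 with C5, C3-C5 stands at 40% of its change in bond order at the transition state of the substituted carbon at oxygen path, and O6-C1 stands at 32% of its change in bond order. Turning to the pairing of C3 with C1, C3-C1 stands at 42% of its change in bond order at the transition state of the substituted carbon at carbon path, and O6-C5 stands at 38% of its change in bond order.

Putting the two paths side by side, the barrier in electronic energy above the separated molecules at ωB97M-V/def2-TZVP//B3LYP-D3(BJ)/def2-SVP in the gas phase of the substituted carbon at oxygen path lies 3.5 kcal/mol below that of the substituted carbon at carbon path. With that, the substituted carbon at oxygen path is favoured over the substituted carbon at carbon path, of the paths computed.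

What differs between the two saddle points? Start with the atoms of the nitrone. The charge on O6 at the transition state of the substituted carbon at oxygen path, -0.47 e, is more negative than that at the transition state of the substituted carbon at carbon path, -0.43 e, and the charge on C3 at the transition state of the substituted carbon at carbon path, -0.19 e, and that at the transition state of the substituted carbon at oxygen path, -0.18 e, are about the same. At the alkene end, the two carbons carry -0.33 e on C5 at the transition state of the substituted carbon at oxygen path and 0.09 e on C1. On the other pairing, those two atoms carry -0.01 e on C1 at the transition state of the substituted carbon at carbon path and -0.23 e on C5.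

Then the rings themselves, once both paths have closed. The reaction energy in electronic energy between the separate, relaxed molecules of the two sides at ωB97M-V/def2-TZVP//B3LYP-D3(BJ)/def2-SVP in the gas phase on the substituted carbon at carbon path, -30.7 kcal/mol, is higher than that on the substituted carbon at oxygen path, -36.8 kcal/mol. Finally, the barrier pair once more: the barrier in electronic energy above the separated molecules at B3LYP-D3(BJ)/def2-SVP in the gas phase on the substituted carbon at oxygen path, 8.4 kcal/mol, is lower than that on the substituted carbon at carbon path, 11.8 kcal/mol.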